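A: Start with `O[CH:3]1[CH:7]=[CH:2][CH:5]1O`. It is a ring of four carbons. C3 and C5 each carry a hydroxyl group and one hydrogen, and they are bonded to each other. C7 and C2 are the two alkene carbons, joined by the ring's double bond. C7 is attached to C3, and C2 to C5.

B: And the product is `O/[CH:3]=[CH:7]/[CH:2]=[CH:5]/O`, an open chain with a hydroxyl group at each end. So the ring has opened. Which bond goes?

A: C3-C5 breaks, the bond between the two hydroxyl-bearing carbons. C3-C7 rises to a double bond. C5-C2 rises to a double bond as well. C7-C2 drops to a single bond. The whole reaction is `O[CH:3]1[CH:7]=[CH:2][CH:5]1O>>O/[CH:3]=[CH:7]/[CH:2]=[CH:5]/O`, and all four ring carbons take part.

B: No atom leaves and none arrives, then. My questions are these. Where on the path does the transition state lie? How high is it? How long is C3-C5 near the top, and how long is it at the product end? Does the opening pause anywhere on the way?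

A: Two conventions come in here. On the energies, barriers are counted from the minimum at the reactant end of the path; unless something else is named they are given in electronic energy, in the gas phase, at B3LYP-D3(BJ)/def2-SVP. On the bonds, by bond order is meant the Wiberg bond order in the IAO basis.

B: Good. Take the course of the path itself.

A: The calculation finds that the path runs in one stage.

B: And the position of the top?

A: The calculation finds that the transition state lies at 44% of the stretch of the path in which the bonds change. By the other measure, judged by how far the bond changes have come, the transition state is central.

B: How high is that top?

A: The calculation gives a barrier of 16.8 kcal/mol in electronic energy above the minimum at the reactant end of the path at B3LYP-D3(BJ)/def2-SVP in the gas phase. A single-point energy on the same geometries gives a barrier of 21.6 kcal/mol in electronic energy above the minimum at the reactant end of the path at ωB97M-V/def2-TZVP//B3LYP-D3(BJ)/def2-SVP in the gas phase.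

B: Two values, then, each with its own method. Now I want to see the molecule itself. Pick a place just past the top and look at the two hydroxyl-bearing carbons. What is the distance between them, and what bond order remains?

A: The calculation shows that at 49% of the stretch of the path in which the bonds change the electronic energy at B3LYP-D3(BJ)/def2-SVP in the gas phase is 16.3 kcal/mol above the minimum at the reactant end of the path, with C3-C5 at 2.16 Å (bond order 0.41).

B: The scission is the only change for which we follow a length, so stay with it. Where does that bond reach the middle of its change?

A: According to the bond orders, C3-C5 is half changed at 45% of the stretch of the path in which the bonds change.

B: Then go to the product end of the stretch. The chain is drawn open there, with the hydroxyl carbons as its termini. What separates them, what is left of the bond order, and where does the energy stand against the starting ring?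

A: The calculation shows that at 98% of the stretch of the path in which the bonds change the electronic energy at B3LYP-D3(BJ)/def2-SVP in the gas phase is -0.9 kcal/mol above the minimum at the reactant end of the path, with C3-C5 at 2.54 Å (bond order 0.11).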